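Two bonds have to be made in `C=C[C:9](C(=O)OC)=[N+:2]=[N-:4].C[C:8]#[C:6]C=O>>C=C[C@@:9]1(C(=O)OC)[N:2]=[N:4][C:6](C=O)=[C:8]1C`: C9-C8 and N4-C6. As drawn, none breaks outright. C9-N2 drops to a single bond. C8-C6, a triple bond on the left, stands as a double bond on the right.

Let us read the partners off the board. In the first molecule, C9 carries the vinyl group and the ester group and is doubly bonded to N2, which bears a positive formal charge and is bonded to the terminal N4, which bears a negative one. In the second molecule, C8 carries a methyl group and C6 carries the aldehyde group. On the right, C9, N2, N4, C6 and C8 make a ring of five atoms. N4 now sits on the carbon with the aldehyde group, and C9 sits on the carbon with the methyl group.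

As drawn, from left to right, this step is a 1,3-dipolar cycloaddition of a diazo compound to an alkyne.

At the saddle point the reacting atoms form a ring of five atoms. We take our geometries from B3LYP-D3(BJ)/def2-SVP: the saddle point and the minima on both sides are optimised there, and every other level is a single point on those structures.

What do we want to ask of this step? How high is the saddle point? How much energy comes out on the way to the ring? And how far does each number differ from level to level?

For the energies, unless the sentence names something else, read every energy as electronic energy at B3LYP-D3(BJ)/def2-SVP in the gas phase and every barrier as measured from the separated molecules. Our starting number is a 14.2 kcal/mol barrier in electronic energy above the separated molecules at B3LYP-D3(BJ)/def2-SVP in the gas phase. The step as a whole comes with a reaction energy that comes to -41.8 kcal/mol in electronic energy between the separate, relaxed molecules of the two sides at B3LYP-D3(BJ)/def2-SVP in the gas phase.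

Now we keep the structures, and for the saddle point the calculation returns an 18.0 kcal/mol barrier in electronic energy above the separated molecules at ωB97M-V/def2-TZVP//B3LYP-D3(BJ)/def2-SVP in the gas phase. For the two ends of the step, we now have a reaction energy that comes to -45.3 kcal/mol in electronic energy between the separate, relaxed molecules of the two sides at ωB97M-V/def2-TZVP//B3LYP-D3(BJ)/def2-SVP in the gas phase. With B3LYP-D3(BJ)/def2-SVP as the reference, ωB97M-V/def2-TZVP//B3LYP-D3(BJ)/def2-SVP gives a barrier, counted from the separated molecules, that is 3.8 kcal/mol higher, in electronic energy in the gas phase.

Last on the board, again on the same structures, the single points yield a 17.7 kcal/mol barrier in electronic energy above the separated molecules at ωB97X-D/def2-SVP//B3LYP-D3(BJ)/def2-SVP in the gas phase. Beside that number we write a reaction energy that comes to -48.4 kcal/mol in electronic energy between the separate, relaxed molecules of the two sides at ωB97X-D/def2-SVP//B3LYP-D3(BJ)/def2-SVP in the gas phase. With B3LYP-D3(BJ)/def2-SVP as the reference, ωB97X-D/def2-SVP//B3LYP-D3(BJ)/def2-SVP gives a barrier, counted from the separated molecules, that is 3.5 kcal/mol higher, in electronic energy in the gas phase.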